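In `COC(=O)C[N+:1](=[CH2:2])[O-:8].N#CC[N:5]=[CH2:6]>>COC(=O)C[N:1]1[CH2:2][N:5](CC#N)[CH2:6][O:8]1`, the bonds to make are C2-N5 and O8-C6, and C2-N1 and N5-C6 each drop to a single bond. The step drawn here, read from left to right, is a 1,3-dipolar cycloaddition of a nitrone to an imine. The nitrone has a methylene end, C2, double-bonded to N1. N1 carries the formal positive charge, and O8, single-bonded to N1, carries the formal negative charge. The third group on N1 is a methylene linked to a methyl ester. In the imine, C6 is a methylene end double-bonded to N5, and N5 bears a cyanomethyl group, a methylene that holds a cyano group. The product has a new ring of five atoms, running N1, C2, N5, C6, O8 and back to N1, with only single bonds in it and no formal charges. C2 is now a methylene between two nitrogens, and C6 a methylene between N5 and O8. N5 now has three single bonds, to C2, C6 and its cyanomethyl group.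

On geometries from B3LYP-D3(BJ)/def2-SVP throughout: electronic energies in the gas phase, with barriers from the separated molecules. The path computed for this step runs through the exo saddle point. 5.0 kcal/mol at B3LYP-D3(BJ)/def2-SVP, 8.7 kcal/mol at ωB97M-V/def2-TZVP: this step's barrier moves by +3.7 kcal/mol between the two. The median move among 65 steps of its class computed alike is +3.3 kcal/mol; eight of ten of those steps lie between +2.1 kcal/mol and +4.5 kcal/mol: this step lies inside that span. What carries over to a next step computed alike is the barrier at B3LYP-D3(BJ)/def2-SVP plus the class's median, with an allowance of 1.2 kcal/mol, as an estimate of the barrier at ωB97M-V/def2-TZVP: for eight of ten or more of the counted steps the allowance was enough. The bare distance between this step's two barriers is 3.7 kcal/mol; the class's median added gives a sum of 8.3 kcal/mol, 0.4 kcal/mol away: within the allowance. The 65 steps counted do not include this step.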